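What bonds have to be made and broken, atom by atom, in `FC(F)(F)c1cccc([C:8]#[N+:7][O-:5])c1.COC(=O)[C:9]#[C:1]C(F)(F)F>>COC(=O)[c:9]1[c:8](-c2cccc(C(F)(F)F)c2)[n:7][o:5][c:1]1C(F)(F)F`?

Two bonds have to be made, C8-C9 and O5-C1. The step drawn here, read from left to right, is a 1,3-dipolar cycloaddition of a nitrile oxide to an alkyne. Take the left side one molecule at a time. The nitrile oxide is `[O-:5][N+:7]#[C:8]c1cccc(C(F)(F)F)c1`: a benzene ring with a trifluoromethyl group on it and, meta to that group, the carbon C8. C8 is triply bonded to N7, and N7 is singly bonded to O5, with a formal plus charge on N7 and a formal minus charge on O5. The alkyne is `COC(=O)[C:9]#[C:1]C(F)(F)F`: C9 and C1 share a triple bond, C9 carries a methyl ester group through its carbonyl carbon, and C1 carries a trifluoromethyl group. The right side is one molecule, `COC(=O)[c:9]1[c:8](-c2cccc(C(F)(F)F)c2)[n:7][o:5][c:1]1C(F)(F)F`, an isoxazole: a ring of five atoms in the sequence O5, N7, C8, C9, C1, with no formal charges. As for breaking, the drawing has no pair of labelled atoms that comes apart. What is gone is the triple bond of each starting molecule: C8-N7 and C9-C1 are triple bonds on the left side and bonds of the ring on the right. On the ring the ester-bearing C9 stands between C8, with its benzene ring, and C1, with its trifluoromethyl group.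

The comparison is of electronic energies in the gas phase; one set of geometries, optimised at B3LYP-D3(BJ)/def2-SVP, serves both levels; by reaction energy is meant the difference between the separate, relaxed molecules of the two sides. From M06-2X/def2-TZVP to ωB97M-V/def2-TZVP this step's reaction energy goes from -83.0 kcal/mol to -88.2 kcal/mol; that is a shift of -5.2 kcal/mol. Within the class, over 231 counted steps, the shift has a median of -4.8 kcal/mol, eight of ten from -5.4 kcal/mol to -3.9 kcal/mol; this step, one of those counted, lies inside that span. As to a further step of the class, the estimate of the reaction energy at ωB97M-V/def2-TZVP is the value at M06-2X/def2-TZVP less 4.8 kcal/mol, usually to within 0.9 kcal/mol, that span's farthest reach from its median; it is the shift's spread that the margin measures: how near either level comes to the true value is another matter. This step by the rule: -83.0 kcal/mol less 4.8 kcal/mol comes to -87.8 kcal/mol; at ωB97M-V/def2-TZVP the calculation gives -88.2 kcal/mol, 0.4 kcal/mol away, inside the margin.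

How often such an estimate holds was counted on some computed cases of the class; for further cases it may hold less often.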